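How high is the barrier of this addition, and how does its number depend on the level of theory? In `CC(C)/[CH:1]=[S+:3]/[O-:8]` an isopropyl group sits on C1, which is double-bonded to S3, and S3 carries O8. In `Brc1ccc([CH:6]=[CH2:9])cc1` a para-bromophenyl ring sits on C6, and C9 is the terminal methylene end of the double bond. The step as drawn is `CC(C)/[CH:1]=[S+:3]/[O-:8].Brc1ccc([CH:6]=[CH2:9])cc1>>CC(C)[C@H:1]1[S:3][O:8][C@@H:6](c2ccc(Br)cc2)[CH2:9]1`. As drawn, from left to right, this step is a 1,3-dipolar cycloaddition of a sulfine (a thiocarbonyl oxide) to an alkene. Two bonds form, C1-C9 and O8-C6. C1-S3 drops to a single bond, and C9-C6 drops to a single bond. The product holds a five-membered ring of C1, S3, O8, C6 and C9. The reacting atoms form a ring of five atoms at the transition state, and the arrangement is endo.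

The forecaster reasoned that a polarisable dipole with a small gap between its frontier orbitals should add readily to this alkene. The forecaster thought that the isopropyl group on C1 would hinder the carbon end of the dipole somewhat. The forecaster expected two strong sigma bonds to replace the alkene pi bond and the weak pi component of the dipole. It reasoned that the weak sulfur-oxygen single bond in the product ring would limit the energy released. It concluded that the step should run clearly downhill.

Turning to the calculation, energies are given in electronic energy at ωB97M-V/def2-TZVP//B3LYP-D3(BJ)/def2-SVP in the gas phase, unless something else is named, and a barrier is counted from the separated molecules. The addition has to pass a barrier in electronic energy above the separated molecules at ωB97M-V/def2-TZVP//B3LYP-D3(BJ)/def2-SVP in the gas phase that comes to 15.5 kcal/mol. As to the height of that climb, the blind forecast of 14.0 kcal/mol for the barrier in electronic energy above the separated molecules at ωB97M-V/def2-TZVP//B3LYP-D3(BJ)/def2-SVP in the gas phase came out 1.5 kcal/mol too low, which counts as a hit.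

Other levels can be applied to the same structures. On the geometries optimised at B3LYP-D3(BJ)/def2-SVP, the saddle point's and those of the minima on both sides, the barrier in electronic energy above the separated molecules in the gas phase comes to 3.9 kcal/mol at B3LYP-D3(BJ)/def2-SVP, 11.8 kcal/mol at B3LYP-D3(BJ)/def2-TZVP, 10.9 kcal/mol at PBE0-D3(BJ)/def2-TZVP, 9.7 kcal/mol at ωB97X-D/def2-SVP and 15.5 kcal/mol at ωB97M-V/def2-TZVP. Set against the level of the geometries, in electronic energy in the gas phase, the change from B3LYP-D3(BJ)/def2-SVP to B3LYP-D3(BJ)/def2-TZVP//B3LYP-D3(BJ)/def2-SVP raises the barrier, counted from the separated molecules, by 7.9 kcal/mol. A second comparison starts from the same place, and in electronic energy in the gas phase, the change from B3LYP-D3(BJ)/def2-SVP to PBE0-D3(BJ)/def2-TZVP//B3LYP-D3(BJ)/def2-SVP raises the barrier, counted from the separated molecules, by 7.0 kcal/mol. In the third comparison, in electronic energy in the gas phase, the change from B3LYP-D3(BJ)/def2-SVP to ωB97X-D/def2-SVP//B3LYP-D3(BJ)/def2-SVP raises the barrier, counted from the separated molecules, by 5.9 kcal/mol.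

Where the step ends comes next. The step has a reaction energy in electronic energy between the minima at the two ends of the path at ωB97M-V/def2-TZVP//B3LYP-D3(BJ)/def2-SVP in the gas phase that comes to -29.0 kcal/mol. The path also shows a reaction energy in electronic energy between the minima at the two ends of the path at B3LYP-D3(BJ)/def2-SVP in the gas phase that comes to -33.3 kcal/mol. The separate molecules give a reaction energy in electronic energy between the separate, relaxed molecules of the two sides at ωB97M-V/def2-TZVP//B3LYP-D3(BJ)/def2-SVP in the gas phase that comes to -35.8 kcal/mol. The blind forecast of -29.0 kcal/mol for the reaction energy in electronic energy between the separate, relaxed molecules of the two sides at ωB97M-V/def2-TZVP//B3LYP-D3(BJ)/def2-SVP in the gas phase came out 6.8 kcal/mol too high.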